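What can be read off the drawings before any energy is known? The diene `[CH2:1]=[CH:5]/[CH:7]=[CH:9]/[N+](=O)[O-]` carries a nitro group on C9, at one end of the chain C1, C5, C7, C9. The partner `C=CC(=O)[CH:4]=[CH2:3]` has a carbonyl group on C4, and that carbonyl bears a further vinyl group which takes no part. C3 is an unsubstituted methylene end. C1-C4 forms and C9-C3 forms, giving `C=CC(=O)[C@@H:4]1[CH2:1][CH:5]=[CH:7][C@@H:9]([N+](=O)[O-])[CH2:3]1`. C5-C7 rises to a double bond, while C1-C5, C7-C9 and C4-C3 each drop to a single bond. At the saddle point the reacting atoms make a ring of six, in the exo arrangement, with the ketone's carbonyl group s-cis to the reacting C4-C3 double bond.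

How high should the climb be? The forecaster reasoned that the nitro group and the ketone both pull density out of their partners, so that neither could act as a strong donor. It reasoned that this mismatch should put the barrier above that of an unsubstituted pair. The direction of addition, which sets nitro and acyl groups one carbon apart on the ring, was expected to add to the cost. For the reaction energy the forecaster argued that trading pi bonds for sigma bonds should release much energy, and that the conjugation given up on both partners should temper it.

A number needs a convention: barriers are counted from the separated molecules; unless something else is named they are given in electronic energy, in the gas phase, at ωB97M-V/def2-TZVP//B3LYP-D3(BJ)/def2-SVP. The saddle point stands at a barrier in electronic energy above the separated molecules at ωB97M-V/def2-TZVP//B3LYP-D3(BJ)/def2-SVP in the gas phase that comes to 15.3 kcal/mol. On the climb, the blind forecast of 24.0 kcal/mol for the barrier in electronic energy above the separated molecules at ωB97M-V/def2-TZVP//B3LYP-D3(BJ)/def2-SVP in the gas phase came out 8.7 kcal/mol too high. The two sides are linked by a reaction energy of -49.9 kcal/mol in electronic energy between the separate, relaxed molecules of the two sides at ωB97M-V/def2-TZVP//B3LYP-D3(BJ)/def2-SVP in the gas phase. The blind forecast of -38.0 kcal/mol for the reaction energy in electronic energy between the separate, relaxed molecules of the two sides at ωB97M-V/def2-TZVP//B3LYP-D3(BJ)/def2-SVP in the gas phase came out 11.9 kcal/mol too high.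

Which kind of energy is meant? For the zero-point step, going from electronic energy to electronic energy with zero-point energy at B3LYP-D3(BJ)/def2-SVP in the gas phase raises the barrier, counted from the separated molecules, by 1.9 kcal/mol. Next, going from electronic energy to enthalpy at B3LYP-D3(BJ)/def2-SVP in the gas phase raises the barrier, counted from the separated molecules, by 1.1 kcal/mol. The free energy of activation is the difference in Gibbs energy between the saddle point and the starting molecules, thermal and entropic terms included, at a chosen temperature and standard state. In the harmonic treatment the calculation yields a barrier in free energy (harmonic, 1 atm) above the separated molecules at ωB97M-V/def2-TZVP//B3LYP-D3(BJ)/def2-SVP in the gas phase that comes to 29.9 kcal/mol. With the low modes treated and the standard state changed, one arrives at a barrier in free energy (low modes after Grimme, 1 M) above the separated molecules at ωB97M-V/def2-TZVP//B3LYP-D3(BJ)/def2-SVP in the gas phase that comes to 28.9 kcal/mol.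

What do other levels say on the same geometries? Side by side, with the saddle point and the minima on both sides kept as optimised at B3LYP-D3(BJ)/def2-SVP, the barrier in electronic energy above the separated molecules in the gas phase comes to 8.9 kcal/mol at B3LYP-D3(BJ)/def2-SVP, 11.1 kcal/mol at M06-2X/6-31G(d), 14.8 kcal/mol at ωB97X-D/6-311+G(d,p), 12.9 kcal/mol at ωB97X-D/def2-SVP and 15.3 kcal/mol at ωB97M-V/def2-TZVP. And a surrounding medium? For the polar case, going from the gas phase to the SMD (solvation model based on density) continuum model of acetonitrile at B3LYP-D3(BJ)/def2-SVP, in electronic energy, moves the barrier, counted from the separated molecules, by 0.8 kcal/mol, which counts as about the same.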